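Start with me at the reactant end, where you have two separate molecules and nothing between them has changed yet. One is `Cl[C:5]#[N+:2][O-:1]`: a chlorine on C5, C5 drawn with a triple bond to N2, and N2 carrying the oxide O1. The formal charges are plus on N2 and minus on O1. The other is `C[Si](C)(C)/[CH:4]=[CH:6]\C`: a double bond C6-C4, with the trimethylsilyl group on C4 and a methyl group on C6.

Now look at the product, `C[Si](C)(C)[C@H:4]1[O:1][N:2]=[C:5](Cl)[C@H:6]1C`. What has to happen to get there? C5-C6 forms and O1-C4 forms, and these two new bonds close a ring of five atoms. Within the drawn structures, C5-N2 drops to a double bond and C6-C4 drops to a single bond. The silyl-bearing carbon ends up joined to oxygen, the methyl-bearing carbon joined to the chlorinated carbon.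

That leaves you with questions which the drawings alone leave open. Where on the path does the transition state lie? How long are the two new bonds there? How high is the climb? And what does the molecule look like close to the product end?

Two conventions, then we walk. For the bonds, bond orders are Wiberg bond orders in the IAO basis. For the energies, the level is B3LYP-D3(BJ)/def2-SVP in the gas phase and the energies are given in electronic energy, unless something else is named; a barrier is counted from the complex of the two partners.

Go to the top of the path and look at the two gaps, the one from carbon to carbon and the one from oxygen to carbon: at 26% of the stretch of the path in which the bonds change the electronic energy at B3LYP-D3(BJ)/def2-SVP in the gas phase is 8.5 kcal/mol above the complex of the two partners, with C5-C6 at 2.29 Å (bond order 0.23), O1-C4 at 2.50 Å (0.17). Is that the saddle point? Yes: the transition state lies at 26% of the stretch of the path in which the bonds change. And as a verdict on its position, judged by how far the bond changes have come, the transition state is early.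

How high is that, then, as a barrier? Along this path the calculation gives a barrier in electronic energy above the complex of the two partners at B3LYP-D3(BJ)/def2-SVP in the gas phase that comes to 8.5 kcal/mol. On the same geometries, the second method yields a barrier in electronic energy above the complex of the two partners at ωB97M-V/def2-TZVP//B3LYP-D3(BJ)/def2-SVP in the gas phase that comes to 11.9 kcal/mol.

Does anything interrupt the way from here to the ring? In the computed profile, the path has a single stage. You can also ask where each new bond reaches its midpoint. For the carbon-carbon bond, C5-C6 is half changed at 44% of the stretch of the path in which the bonds change; for the oxygen-carbon bond, O1-C4 is half changed at 54% of that stretch.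

Now move on to the product end and keep your eyes on the same two distances, and on the energy relative to where you began: at 96% of the stretch of the path in which the bonds change the electronic energy at B3LYP-D3(BJ)/def2-SVP in the gas phase is 34.6 kcal/mol below the complex of the two partners, with C5-C6 at 1.55 Å (bond order 0.95), O1-C4 at 1.72 Å (0.80).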